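`CC(=O)N(C)c1cc(C)[c:4]([N:3]=[N+:7]=[N-:1])[n:9]c1`

The azide group stands on C4 of a pyridine ring, directly beside the ring nitrogen N9. On the other side of C4, the neighbouring ring carbon carries a methyl group, and the ring carbon two positions from N9 carries an acetamido group with a methyl on its nitrogen. The step as drawn is `CC(=O)N(C)c1cc(C)[c:4]([N:3]=[N+:7]=[N-:1])[n:9]c1>>CC(=O)N(C)c1cc(C)[c:4]2[n:9](c1)[n:1][n:7][n:3]2`. As drawn, from left to right, this step is an azide-tetrazole ring closure. One bond is drawn as new, N9-N1, between the ring nitrogen and the terminal azide nitrogen, and none is drawn as broken. The product is a bicycle: a five-membered ring of four nitrogens and one carbon, fused to the six-membered ring.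

From these structures alone, what should the closure cost? The forecaster reasoned that the azide would have to bend away from its linear shape while the forming bond was still long. It thought the pyridine ring would also give up part of its delocalisation at that point. The forecaster judged the two substituents too weakly conjugated to change the character of the step. The forecaster expected the fused bicycle to lie below the open azide, since the gain of a new delocalised ring should outweigh the cost of closing it and of giving up the azide's own delocalisation. The methyl group beside the azide was thought to add to that bias.

The height of the climb needs a convention. The setting, unless another is named: electronic energy, ωB97M-V/def2-TZVP//B3LYP-D3(BJ)/def2-SVP, the gas phase, with a barrier measured from the reactant at its lowest located minimum. For the closure, the calculation finds a barrier of 21.5 kcal/mol at ωB97M-V/def2-TZVP//B3LYP-D3(BJ)/def2-SVP in the gas phase, in electronic energy, above the reactant at its lowest located minimum. The blind forecast of 22.0 kcal/mol for the barrier in electronic energy above the reactant at its lowest located minimum at ωB97M-V/def2-TZVP//B3LYP-D3(BJ)/def2-SVP in the gas phase lies 0.5 kcal/mol over the calculated value and counts as a hit.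

The next kind of energy brings a barrier of 21.5 kcal/mol at ωB97M-V/def2-TZVP//B3LYP-D3(BJ)/def2-SVP in the gas phase, in electronic energy with zero-point energy, above the reactant at its lowest located minimum. The enthalpy of activation is the enthalpy difference between the saddle point and the reactant, which takes the electronic energy difference together with the zero-point and thermal terms. Here the closure has a barrier of 20.6 kcal/mol at ωB97M-V/def2-TZVP//B3LYP-D3(BJ)/def2-SVP in the gas phase, in enthalpy, above the reactant at its lowest located minimum. The entry for the free energy is a barrier of 23.4 kcal/mol at ωB97M-V/def2-TZVP//B3LYP-D3(BJ)/def2-SVP in the gas phase, in free energy (harmonic, 1 atm), above the reactant at its lowest located minimum. The low modes come next, with a barrier of 22.7 kcal/mol at ωB97M-V/def2-TZVP//B3LYP-D3(BJ)/def2-SVP in the gas phase, in free energy (low modes after Grimme, 1 atm), above the reactant at its lowest located minimum. The standard state comes last, and there the closure has a barrier of 23.4 kcal/mol at ωB97M-V/def2-TZVP//B3LYP-D3(BJ)/def2-SVP in the gas phase, in free energy (harmonic, 1 M), above the reactant at its lowest located minimum. Its counterpart is a barrier of 22.7 kcal/mol at ωB97M-V/def2-TZVP//B3LYP-D3(BJ)/def2-SVP in the gas phase, in free energy (low modes after Grimme, 1 M), above the reactant at its lowest located minimum.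

Beyond the saddle point lies the product. The path ends with a reaction energy of 0.9 kcal/mol at B3LYP-D3(BJ)/def2-SVP in the gas phase, in electronic energy, between the minima at the two ends of the path. The path also carries a reaction energy of -5.3 kcal/mol at ωB97M-V/def2-TZVP//B3LYP-D3(BJ)/def2-SVP in the gas phase, in electronic energy, between the minima at the two ends of the path. The separate species have a reaction energy of -4.5 kcal/mol at ωB97M-V/def2-TZVP//B3LYP-D3(BJ)/def2-SVP in the gas phase, in electronic energy, between the reactant and the product, each at its lowest located minimum. On the balance between the two ends, the blind forecast of -5.0 kcal/mol for the reaction energy in electronic energy between the reactant and the product, each at its lowest located minimum at ωB97M-V/def2-TZVP//B3LYP-D3(BJ)/def2-SVP in the gas phase lies 0.5 kcal/mol under the calculated value and counts as a hit.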